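Let us start with what is drawn. The reactant `O=[C:8]([N:5]=[N+:9]=[N-:1])[CH2:6]Oc1ccccc1` carries a carbonyl carbon, C8, with three neighbours: its oxygen, the methylene carbon C6 and the nitrogen N5. N5 opens a chain of three nitrogens, N5 to N9 to N1, with a formal positive charge on N9 and a formal negative charge on N1. On the far side of C6 sits an ether oxygen that bears a phenyl ring.

Now we look at the products, `[N:1]#[N:9]` and `O=[C:8]=[N:5][CH2:6]Oc1ccccc1`. N9 and N1 leave as dinitrogen, which means that N5-N9 breaks and N9-N1 rises to a triple bond. The methylene carbon changes its partner: C6-C8 breaks and C6-N5 forms. What remains at the centre is a chain of oxygen, C8 and N5 with double bonds on both sides of C8, and C8-N5 rises to a double bond. The phenoxy group travels along on C6, its own bonds untouched as drawn.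

So we have one saddle point, and the minima on both sides of it, optimised at B3LYP-D3(BJ)/def2-SVP in the gas phase. On these geometries two further levels were evaluated as single points. What we want to know is this: how high is the climb from the acyl azide to that saddle point, and by how much does the number differ when we read it at each of the other two levels?

We need a convention before any energy goes on the board: barriers are counted from the reactant at its lowest located minimum; unless something else is named they are given in electronic energy, in the gas phase, at B3LYP-D3(BJ)/def2-SVP.

We take the shifts before the barriers themselves. For the level that shares its name's opening letters with the geometry's own level, going from B3LYP-D3(BJ)/def2-SVP to B3LYP/6-31G(d)//B3LYP-D3(BJ)/def2-SVP, in electronic energy in the gas phase, lowers the barrier, counted from the reactant at its lowest located minimum, by 5.4 kcal/mol. For the remaining level, going from B3LYP-D3(BJ)/def2-SVP to ωB97X-D/6-311+G(d,p)//B3LYP-D3(BJ)/def2-SVP, in electronic energy in the gas phase, lowers the barrier, counted from the reactant at its lowest located minimum, by 3.0 kcal/mol.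

With the shifts written down we can put the barriers beside them, in that order of levels. The calculation finds that on the geometries optimised at B3LYP-D3(BJ)/def2-SVP, the saddle point's and those of the minima on both sides, the barrier in electronic energy above the reactant at its lowest located minimum in the gas phase comes to 36.0 kcal/mol at B3LYP-D3(BJ)/def2-SVP, 30.6 kcal/mol at B3LYP/6-31G(d) and 33.0 kcal/mol at ωB97X-D/6-311+G(d,p).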